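`O=[C:7]1[CH:8]=[CH:1][C@:6]1(F)c1ccncc1>>O=[C:7]=[CH:8]/[CH:1]=[C:6](/F)c1ccncc1`

`CC[C@:6]1(F)[CH:1]=[CH:8][C:7]1=O>>CC/[C:6](F)=[CH:1]\[CH:8]=[C:7]=O`

Each of the two reactions drawn here, read from left to right, is an electrocyclic ring opening of a cyclobutenone to a vinylketene.

What stays the same in the 4-pyridyl member and the ethyl member is the core: a cyclobutenone, a ring of four carbons with a ketone in it. Going round the ring from the carbonyl carbon C7, the atoms run C8, C1, C6 and back to C7, with a double bond between C8 and C1. In both members C7-C6 breaks, and no new bond forms between atoms that were apart. The ring opens into a chain. Along that chain C7-C8 rises to a double bond, C8-C1 drops to a single bond, and C1-C6 rises to a double bond. The oxygen stays on C7, and a fluorine stays on C6 in both members. The one group that changes sits on C6 as well, an atom that loses a bond. The 4-pyridyl member has a pyridine ring there, joined through the carbon across from its nitrogen; the ethyl member has a two-carbon chain. Each product is an open chain with a ketene at C7 and C8 and a carbon-carbon double bond at C1-C6, with the fluorine and the member's group on C6.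

One set of geometries, from B3LYP-D3(BJ)/def2-SVP, serves both levels; the kind of energy and the medium stay the same throughout: electronic energy, in the gas phase; which barrier is the lower is said only for gaps over 1.0 kcal/mol; the two barriers have one kind of zero: the reactant at its lowest located minimum. At M06-2X/def2-TZVP the barrier is 24.6 kcal/mol for the 4-pyridyl member and 27.9 kcal/mol for the ethyl member; the gap is 3.3 kcal/mol, and the lower barrier is the 4-pyridyl member's. The 4-pyridyl member comes to a barrier of 25.9 kcal/mol at ωB97M-V/def2-TZVP, the ethyl member to one of 28.7 kcal/mol: the two lie 2.8 kcal/mol apart, and the 4-pyridyl member has the lower barrier. Set against M06-2X/def2-TZVP, ωB97M-V/def2-TZVP moves the 4-pyridyl member's barrier by +1.3 kcal/mol and the ethyl member's by +0.8 kcal/mol; the ethyl member's barrier less the 4-pyridyl member's makes a gap of +3.3 kcal/mol before the change and of +2.8 kcal/mol after, a move of 0.5 kcal/mol. With 350 pairs of 307 reactions of this class counted, a single barrier moves by a median of 0.8 kcal/mol, the gap of a pair by a median of 0.2 kcal/mol, signs left aside; eight of ten gaps keep within 0.4 kcal/mol; among the 223 pairs with a called gap at M06-2X/def2-TZVP the order is the same at ωB97M-V/def2-TZVP for 205, the other way round for none and too close to call for 18; this pair is one of those counted. Where a further pair of the class comes in, the gap at ωB97M-V/def2-TZVP is estimated as the gap at M06-2X/def2-TZVP, plus or minus 0.4 kcal/mol in eight cases of ten; a barrier by itself moves by 0.8 kcal/mol in the median, at least twice as far as a gap (0.2 kcal/mol); how true either level is lies outside these numbers. This pair's own move of the gap, 0.5 kcal/mol, lies beyond the 0.4 kcal/mol of eight in ten; the order of the two holds, with the 4-pyridyl member the lower at M06-2X/def2-TZVP as at ωB97M-V/def2-TZVP.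

How often such an estimate holds was counted on some computed cases of the class; for further cases it may hold less often.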